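Two ketenes stand on the left of the arrow: `C[CH:5]=[C:9]=O` with a methyl group and `CC(C)(C)C=[C:2]=[O:4]` with a tert-butyl group. In methylketene, C5 carries the methyl group and one hydrogen, and C9 is the central carbon, double-bonded to C5 on one side and to its own oxygen on the other. In tert-butylketene, C2 is the central carbon and O4 is its oxygen. The neighbour of C2 is a carbon that carries one hydrogen and the tert-butyl group.

What do the two ketenes become? The reaction as drawn is `C[CH:5]=[C:9]=O.CC(C)(C)C=[C:2]=[O:4]>>CC(C)(C)/C=[C:2]1/[C@@H:5](C)[C:9](=O)[O:4]1`. The product holds a four-membered lactone ring. That ring runs from C2 to C5 to C9 to O4 and back to C2. The methyl group and the hydrogen stay on C5, which now carries four different groups. The tert-butyl group stays on its carbon outside the ring, and that carbon remains double-bonded to C2. C9 keeps its own oxygen as a carbonyl group outside the ring. Every atom of both ketenes stands in the product, and neither side bears a formal charge.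

Which bonds change? Two bonds form. C5-C2 forms between the methyl-bearing end of methylketene and the central carbon of tert-butylketene. C9-O4 forms between the central carbon of methylketene and the oxygen of tert-butylketene. Two further bonds are double on the left of the arrow and single on the right: C5-C9 drops to a single bond, and C2-O4 drops to a single bond. Methylketene thus puts its carbon-carbon double bond into the ring, and tert-butylketene puts in its carbon-oxygen double bond.

How high is the saddle point of this step?

Each number in a solvent rests on single points at the gas-phase geometries, in electronic energy at B3LYP-D3(BJ)/def2-SVP, and is set against the gas phase; the barrier is counted from the complex of the two partners; up to 0.5 kcal/mol counts as about the same. The calculation gives this step a barrier of 21.0 kcal/mol in the gas phase.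

Acetonitrile lowers the barrier by 6.2 kcal/mol in the conductor-like model and lowers it by 6.3 kcal/mol in SMD. Toluene lowers the barrier by 3.3 kcal/mol in the conductor-like model and lowers it by 2.6 kcal/mol in SMD. Acetonitrile leaves the barrier 2.9 kcal/mol below where toluene leaves it, both in the conductor-like model.

Charges are IAO charges. The labelled atoms are C5, the methyl-bearing end of methylketene, C9, its central carbon, C2, the central carbon of tert-butylketene, and O4, the oxygen on C2; at them C5-C2 forms, C9-O4 forms, C5-C9 drops to a single bond and C2-O4 drops to a single bond. The labelled atoms bear about as much charge, whatever its sign, at the transition state as at the reactant end of the path. Of every 100 steps computed alike whose labelled atoms bear about as much charge, signs aside, at the transition state, acetonitrile in the conductor-like model lowers the barrier in 48, leaves it about the same in 35 and raises it in 17: this step is one of the 48 with the lower barrier; in SMD acetonitrile lowers this step's barrier.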